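`[CH2:1]=[CH:3][CH:8]=[CH2:6].FC[CH:5]=[O:2]>>FC[C@@H:5]1[CH2:1][CH:3]=[CH:8][CH2:6][O:2]1`

`c1csc(/[CH:1]=[CH:3]/[CH:8]=[CH2:6])c1.FC[CH:5]=[O:2]>>FC[C@H:5]1[C@@H:1](c2cccs2)[CH:3]=[CH:8][CH2:6][O:2]1`

One class holds both reactions shown: taken from left to right as drawn, either one is a hetero-Diels-Alder reaction of a diene with a heterodienophile.

One group separates the two reactions: the hydrogen member has a hydrogen on C1 where the 2-thienyl member has a 2-thienyl group, joined through the thiophene carbon next to sulfur. The left-hand side of the hydrogen member holds butadiene, the chain C1, C3, C8, C6 with its double bonds at C1-C3 and C8-C6, and fluoroacetaldehyde, whose carbonyl group joins C5 to O2 and whose C5 bears the fluoromethyl group. The left-hand side of the 2-thienyl member holds that aldehyde and the diene with the 2-thienyl group on C1. The right-hand side of each member is one molecule, a six-membered ring of O2, C5, C1, C3, C8 and C6. Two bonds form in each reaction, C1-C5 and C6-O2, and they close the ring. C1-C3, C8-C6 and C5-O2 each drops to a single bond, and C3-C8 rises to a double bond. The 2-thienyl group stands on C1 on both sides: on the left-hand side on the terminal carbon of the diene chain, on the right-hand side on a ring carbon bonded to C3 and C5. It therefore stands directly on an atom whose bonds change. In the product of the 2-thienyl member, C1 is a stereocentre beside the one at C5.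

Lower means further towards the negative; at 1.0 kcal/mol or less apart, two reaction energies are too close to call; reactants and products keep the structures optimised at B3LYP-D3(BJ)/def2-SVP, at whichever level their energy is computed; neither the kind of energy nor the medium changes: each number is an electronic reaction energy in the gas phase; one definition serves both members: right-hand side less left-hand side, taken between the separate, relaxed molecules of the two sides.

At B3LYP/def2-SVP, -24.7 kcal/mol is computed as the reaction energy of the hydrogen member, -15.5 kcal/mol as that of the 2-thienyl member, so that the hydrogen member lies 9.2 kcal/mol lower.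

At B3LYP-D3(BJ)/def2-SVP the reaction energy of the hydrogen member is -30.0 kcal/mol and that of the 2-thienyl member -24.8 kcal/mol: a difference of 5.2 kcal/mol, and the hydrogen member lies lower.

The difference, the 2-thienyl member's reaction energy less the hydrogen member's, is what a formal exchange would cost or give: the 2-thienyl member's reaction forwards together with the hydrogen member's backwards.

From B3LYP/def2-SVP to B3LYP-D3(BJ)/def2-SVP, -5.3 kcal/mol is the shift of the hydrogen member's reaction energy and -9.3 kcal/mol that of the 2-thienyl member's: the difference goes from +9.2 kcal/mol to +5.2 kcal/mol, a change of 4.0 kcal/mol.

In this class, where 1,499 pairs of 1,358 reactions are counted, this change of level shifts a reaction energy by 6.8 kcal/mol and the difference within a pair by 0.4 kcal/mol, median sizes; in eight pairs out of ten the difference changes by at most 1.3 kcal/mol; a lower member is named at B3LYP/def2-SVP in 1,148 pairs; at B3LYP-D3(BJ)/def2-SVP that member stays lower in 1,013, gives way in 6, and the call is too close in 129; this pair was itself counted for the class.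

In the case of one more pair from this class, estimate the difference at B3LYP-D3(BJ)/def2-SVP by the one at B3LYP/def2-SVP; eight times out of ten the two lie within 1.3 kcal/mol; of the 1,148 ranked pairs the ranking survives in 1,013; for a single reaction energy the median shift is 6.8 kcal/mol: at least twice a difference's 0.4 kcal/mol; agreement between the two settings is counted; the accuracy of either level is a separate matter.

The rule, applied to this pair, misses by 4.0 kcal/mol, outside the 1.3 kcal/mol allowed; the hydrogen member stays the lower member, at B3LYP/def2-SVP and at B3LYP-D3(BJ)/def2-SVP.

How often such an estimate holds was counted on some computed cases of the class; for further cases it may hold less often.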